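On seeing the structures, the forecaster thought first of a three-nitrogen dipole with a positive centre and an anionic end. The step as drawn is `C/[N:2]=[N+:6](\C)[N-:8]C(=O)C(F)F.FC(F)(F)[C:4]#[CH:7]>>C[N:2]1[N:6](C)[N:8](C(=O)C(F)F)[CH:7]=[C:4]1C(F)(F)F`. The step drawn here, read from left to right, is a 1,3-dipolar cycloaddition of an azimine to an alkyne. Partner A is `C/[N:2]=[N+:6](\C)[N-:8]C(=O)C(F)F`, which bears N2, N6 and N8, and partner B is `[CH:7]#[C:4]C(F)(F)F`, which bears C4 and C7.

The structures can be read directly. N2 and N6 each carry a methyl group, and N6 bears the formal positive charge. N8 bears the formal negative charge and the difluoroacetyl group. C4 carries the trifluoromethyl group, and C7 is the terminal carbon of the alkyne. Two new bonds form, N2-C4 and N8-C7, and the product is a five-membered ring. N2-N6 drops to a single bond, and C4-C7 drops from the triple bond of the alkyne to a double bond in the ring.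

The forecaster reasoned that the trifluoromethyl group would polarise the alkyne and make C7 its electrophilic end. It reasoned that negative charge building on C4 would be stabilised by the adjacent group. The forecaster argued that the formal negative charge should make N8 the more nucleophilic end of the dipole, even with the acyl group sharing some of that charge. The forecaster concluded that N8 would pair with C7 and N2 with C4. It expected N8-C7 to be the shorter of the two bonds at the transition state and N2-C4 the longer. Partner A was thought to be an electron-rich dipole with high-lying occupied orbitals. The forecaster expected an electron-poor partner B to give a small orbital gap and that this would keep the barrier down. The forecaster judged that the step would be strongly exothermic. It concluded that the transition state should lie early on the path, with long forming bonds.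

Barriers are counted from the complex of the two partners; unless something else is named they are given in enthalpy, in the gas phase, at ωB97M-V/def2-TZVP//B3LYP-D3(BJ)/def2-SVP. The forming bonds are the natural things to measure at the saddle point. The calculation has N2-C4 at 2.18 Å at the transition state. The forecast of 2.42 Å for N2-C4 is 0.24 Å longer than the calculated value. The second new bond stands at N8-C7 at 2.11 Å. The forecast of 2.15 Å for N8-C7 is 0.04 Å longer than the calculated value and counts as a hit. Set side by side, N2-C4 at the transition state, 2.18 Å, is longer than N8-C7, 2.11 Å. For scale, the closed ring has N2-C4 at 1.40 Å at the product end of the path and N8-C7 at 1.42 Å.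

The frontier orbitals of the separate partners come next, with the HOMO of partner A at -6.8 eV at B3LYP-D3(BJ)/def2-SVP and the LUMO of partner B at -0.3 eV at B3LYP-D3(BJ)/def2-SVP. Across the pair stand a gap of 6.5 eV from the HOMO of partner A to the LUMO of partner B at B3LYP-D3(BJ)/def2-SVP and a gap of 6.7 eV from the HOMO of partner B to the LUMO of partner A at B3LYP-D3(BJ)/def2-SVP.

Reaching the saddle point has a price for each partner. The dipole side asks 9.3 kcal/mol of electronic energy to distort partner A into its transition-state shape at B3LYP-D3(BJ)/def2-SVP in the gas phase. The alkyne side asks 10.3 kcal/mol of electronic energy to distort partner B into its transition-state shape at B3LYP-D3(BJ)/def2-SVP in the gas phase. Against these stands an electronic interaction energy of -18.9 kcal/mol between the two distorted partners at the transition state at B3LYP-D3(BJ)/def2-SVP in the gas phase. For the step itself, the calculation arrives at a 14.1 kcal/mol barrier in enthalpy above the complex of the two partners at ωB97M-V/def2-TZVP//B3LYP-D3(BJ)/def2-SVP in the gas phase. The blind forecast of 15.0 kcal/mol for the barrier in enthalpy above the complex of the two partners at ωB97M-V/def2-TZVP//B3LYP-D3(BJ)/def2-SVP in the gas phase lies 0.9 kcal/mol over the calculated value and counts as a hit. The path as a whole comes out with a reaction energy in enthalpy between the minima at the two ends of the path at ωB97M-V/def2-TZVP//B3LYP-D3(BJ)/def2-SVP in the gas phase that comes to -51.2 kcal/mol. Along the path the bonds change in one stage.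

How far have the bonds come at the saddle point? The charges are IAO charges and the bond orders are of Wiberg's kind, in the IAO basis, at B3LYP-D3(BJ)/def2-SVP. The new bonds appear as N2-C4 with a bond order of 0.31 at the transition state and N8-C7 with a bond order of 0.33. The bonds already present in the partners appear as N2-N6 with a bond order of 1.38, N6-N8 with a bond order of 1.23 and C4-C7 with a bond order of 2.46. N2-C4 has made 28% of its change in bond order, and N8-C7 has made 31% of its change in bond order. The two forming bonds have made 30% of their change in bond order on average. The same bond orders yield a synchronicity of 0.95 at the transition state. The blind forecast that the transition state would be early holds: this is an early transition state.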